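`F[CH2:3]/[CH:9]=[CH:8]\[CH:11]=[CH:10]/[CH:5]=[CH2:6]>>F/[CH:3]=[CH:9]/[CH:8]=[CH:11]\[CH:10]=[CH:5]/[CH3:6]`

`Fc1ccc([CH2:3]/[CH:9]=[CH:8]\[CH:11]=[CH:10]/[CH:5]=[CH2:6])cc1>>Fc1ccc(/[CH:3]=[CH:9]/[CH:8]=[CH:11]\[CH:10]=[CH:5]/[CH3:6])cc1`

Each of the two reactions drawn here, read from left to right, is a [1,7]-sigmatropic hydrogen shift.

The single change between the two structures is the group on C3: a fluorine atom in the fluoro member, a 4-fluorophenyl group in the 4-fluorophenyl member. Each reactant is an open chain of seven carbons, running C3, C9, C8, C11, C10, C5, C6, with three conjugated double bonds: C9-C8, C11-C10 and C5-C6. C6 is a terminal methylene carbon. C3 is the saturated end of the chain, and it carries H3, a second hydrogen and the varied group. In both reactions H3-C3 breaks and H3-C6 forms, carrying H3 from one end of the chain to the other. C3-C9, C8-C11 and C10-C5 each rise to a double bond, while C9-C8, C11-C10 and C5-C6 each drop to a single bond. The varied group therefore stands on a reacting atom, C3, which loses its bond to H3. In the fluoro member, fluorine is bonded directly to C3. In the 4-fluorophenyl member, a ring carbon is bonded to C3, and the fluorine stands further off, para to that attachment. Each product is again a conjugated triene, with the group still on C3, now a double-bonded carbon, and a methyl group at C6.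

The geometries come from the gas phase for both media; which barrier is the lower is said only for gaps over 1.0 kcal/mol; the numbers compared are electronic energies at B3LYP-D3(BJ)/def2-SVP; a barrier means, for both members, the height above the reactant at its lowest located minimum.

The barriers in the gas phase are 20.3 kcal/mol for the fluoro member and 18.2 kcal/mol for the 4-fluorophenyl member; the gap is 2.1 kcal/mol, and the lower barrier is the 4-fluorophenyl member's.

The fluoro member comes to a barrier of 21.6 kcal/mol in a conductor-like polarizable continuum model of acetonitrile, the 4-fluorophenyl member to one of 18.9 kcal/mol; the 4-fluorophenyl member's is the lower by 2.7 kcal/mol.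

The barriers move by +1.3 kcal/mol for the fluoro member and by +0.7 kcal/mol for the 4-fluorophenyl member between the gas phase and the conductor-like model of acetonitrile; taken as the 4-fluorophenyl member's barrier less the fluoro member's, the gap is -2.1 kcal/mol in the gas phase and -2.7 kcal/mol in the conductor-like model of acetonitrile, a move of 0.6 kcal/mol.

For the 164 pairs counted in this class, which 66 reactions make up, by size, the median move is 0.5 kcal/mol for a barrier and 0.1 kcal/mol for a gap, and eight gaps of ten move by 0.5 kcal/mol or less; 102 of the pairs have a gap that is called in the gas phase: in the conductor-like model of acetonitrile the order is kept in 95 of these, turned round in none and too close to call in 7; this pair is among those counted.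

For a further pair of this class, what the gap is in the gas phase serves as the estimate in the conductor-like model of acetonitrile, and eight of ten stay within 0.5 kcal/mol of that; a single barrier is another matter: its median move, 0.5 kcal/mol, is at least twice the gap's, 0.1 kcal/mol; none of these numbers says how accurate the continuum model is.

This pair's gap moves by 0.6 kcal/mol, beyond the allowance of 0.5 kcal/mol; and the order stands: the lower barrier is the 4-fluorophenyl member's in the gas phase and in the conductor-like model of acetonitrile.

How often such an estimate holds was counted on some computed cases of the class; for further cases it may hold less often.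

B3LYP-D3(BJ)/def2-SVP puts the gas-phase barriers too low: on the same geometries ωB97M-V/def2-TZVP gives 26.5 kcal/mol for the fluoro member and 25.2 kcal/mol for the 4-fluorophenyl member.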